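The bonds to be broken in `COC(=O)[C@H]1C[C@:4]2(C)[N:1]=[N:3][C@H:6]1[N:7]=[N:8]2>>COC(=O)[C@H]1C[C:4](C)=[N:1][N:3]=[CH:6]1.[N:7]#[N:8]` are C4-N8 and N7-C6, and no bond forms between atoms that are unconnected in the reactant. As drawn, from left to right, this step is a retro-Diels-Alder loss of dinitrogen from the bridged adduct of an azine and an alkene or allene. The reactant `COC(=O)[C@H]1C[C@:4]2(C)[N:1]=[N:3][C@H:6]1[N:7]=[N:8]2` is a bicycle of eight ring atoms with C4 and C6 as its bridgeheads. Three bridges of two atoms each join these bridgeheads. One bridge is the doubly bonded nitrogen pair N1 and N3, with N1 on C4 and N3 on C6. A second is the doubly bonded nitrogen pair N7 and N8, with N8 on C4 and N7 on C6. The third is a carbon pair: a methylene group on C4 and a ring carbon on C6 that carries a methyl ester group. C4 also bears a methyl group, and C6 bears a hydrogen. Cleavage of C4-N8 and N7-C6 releases N7 and N8 as `[N:7]#[N:8]`, and N8-N7 rises to a triple bond. In the six-membered ring of `COC(=O)[C@@H]1[CH:6]=[N:3][N:1]=[C:4](C)C1`, C4-N1 rises to a double bond, C6-N3 rises to a double bond, and N3-N1 drops to a single bond. Both barriers count from the reactant at its lowest located minimum, at B3LYP-D3(BJ)/def2-SVP in the gas phase, with geometries and harmonic frequencies of that level; in this class one molecule passes through the saddle point. Vibrations keep half a quantum each even at absolute zero: the zero-point energy; its change on the way to the saddle point goes into the barrier. For this step the calculation gives 9.3 kcal/mol in electronic energy and 7.4 kcal/mol with zero-point energy: its correction is -1.9 kcal/mol. Counted over 562 of the class's steps, the correction has a median of -1.9 kcal/mol; the middle four fifths reach from -2.0 kcal/mol to -1.7 kcal/mol; the step told here lies inside that range. Taking 1.9 kcal/mol off the electronic barrier of each of these steps gave the one with zero-point energy to within 0.2 kcal/mol in at least four cases in five: the margin to keep. On this step the rule predicts 7.4 kcal/mol, the calculation finds 7.4 kcal/mol, 0.0 kcal/mol away, inside the margin.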